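`C[C:7]([CH3:10])=[CH:1][N-:8][N+:5]#[C:6]c1ccc(C(F)(F)F)cc1`

Look at the drawing and start with what sits at the reacting atoms: you have two methyl groups on C7, one of them C10, and at the far end of the chain C6 carries an aryl ring with a trifluoromethyl group para to it. The step as drawn is `C[C:7]([CH3:10])=[CH:1][N-:8][N+:5]#[C:6]c1ccc(C(F)(F)F)cc1>>C[C:7](=[CH2:10])/[CH:1]=[N:8]\[N:5]=[CH:6]\c1ccc(C(F)(F)F)cc1`.

The step drawn here, read from left to right, is a [1,6] shift of hydrogen from a methyl group, cis to the dipole on the far carbon of the vinyl group, to the nitrile carbon of an N-vinyl nitrile imine, giving an azine. This shift is one of two rival steps of this nitrile imine, and this calculation does not show it to beat the other, ring closure to a 4H-pyrazole.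

What does the reactant look like along its chain? C7 is joined by a double bond to C1, and C1 bears one hydrogen and is bonded to N8. N8 carries the formal negative charge, and its neighbour N5 carries the formal positive charge. N5 is tied to C6 by a triple bond, and C6 has the aryl ring as its one other substituent. C10 is a methyl carbon with H10 among its three hydrogens. How far apart are the two carbons that share H10? Count along the chain from C10: C7, C1, N8, N5, C6, so C6 is the sixth atom.

Which bonds change, then? H10-C10 breaks and H10-C6 forms. C10-C7 rises to a double bond. C7-C1 drops to a single bond. C1-N8 rises to a double bond. N5-C6, a triple bond in the reactant, is a double bond in the product.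

And what is new in the product? You now find a methylene end at C10, the former H10 on C6 beside the aryl ring, and neither formal charge on N8 or N5.

Both barriers are electronic energies in the gas phase, counted from the reactant at its lowest located minimum, on geometries from B3LYP-D3(BJ)/def2-SVP. Between M06-2X/def2-TZVP and ωB97M-V/def2-TZVP this step's barrier moves by -3.7 kcal/mol: from 29.4 kcal/mol to 25.7 kcal/mol. The 99 steps of its class computed alike show -1.9 kcal/mol in the median for that change, eight of ten between -3.8 kcal/mol and -1.4 kcal/mol: this step lies inside that span. The class's median added to the barrier at M06-2X/def2-TZVP estimates the barrier at ωB97M-V/def2-TZVP for a next step computed alike, 1.9 kcal/mol being the allowance: no fewer than eight of ten counted steps lay within the allowance. Taken as it is, this step's barrier at M06-2X/def2-TZVP misses the one at ωB97M-V/def2-TZVP by 3.7 kcal/mol; once the median is added the distance is 1.8 kcal/mol (the sum: 27.5 kcal/mol): within the allowance. The 99 steps counted include this step.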